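Start with what the drawing settles: `C[C@H:7](C1CCC1)[OH:6].C1C[C:1](=[O:9])C1>>C[C:7](C1CCC1)=[O:6].C1C[CH:1]([OH:9])C1`. The alcohol carbon C7 carries a methyl group, a cyclobutyl ring, the oxygen O6 with its hydrogen H6, and the hydrogen H7. The other molecule is a ketone with a ring of four carbons. Its carbonyl carbon C1 bears O9 and has a ring methylene group on each side.

What has to happen? Two hydrogens must change places: H7 passes from C7 to C1, and H6 passes from O6 to O9. So H7-C7 and O6-H6 break, while H7-C1 and H6-O9 form. C7-O6 rises to a double bond and C1-O9 drops to a single bond.

The step drawn here, read from left to right, is an uncatalysed transfer of two hydrogens from an alcohol to a carbonyl group.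

A sceptic wants to know what a barrier for this step is worth once its level is named. The saddle point and the minima on both sides were optimised at B3LYP-D3(BJ)/def2-SVP, and every other level here is a single point on those structures. What does a change of basis set do to the barrier of this one saddle point? What does a change of functional and basis set at once do to it?

Unless something else is named, barriers are counted from the separated molecules and given in electronic energy, in the gas phase, at B3LYP-D3(BJ)/def2-SVP. Consider the change of basis set: going from B3LYP-D3(BJ)/def2-SVP to B3LYP-D3(BJ)/def2-TZVP//B3LYP-D3(BJ)/def2-SVP, in electronic energy in the gas phase, raises the barrier, counted from the separated molecules, by 4.7 kcal/mol. Now the change of functional and basis set at once: going from B3LYP-D3(BJ)/def2-SVP to M06-2X/6-31G(d)//B3LYP-D3(BJ)/def2-SVP, in electronic energy in the gas phase, raises the barrier, counted from the separated molecules, by 6.3 kcal/mol.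

That leaves the question of how high the barrier stands on each level. One set of structures, the saddle point and the minima on both sides as optimised at B3LYP-D3(BJ)/def2-SVP, gives a barrier in electronic energy above the separated molecules in the gas phase of 19.0 kcal/mol at B3LYP-D3(BJ)/def2-SVP, 23.7 kcal/mol at B3LYP-D3(BJ)/def2-TZVP and 25.3 kcal/mol at M06-2X/6-31G(d).

How far apart do the two sides of the step lie? The calculation has a reaction energy of 0.7 kcal/mol at B3LYP-D3(BJ)/def2-SVP in the gas phase, in electronic energy, between the separate, relaxed molecules of the two sides. Next to it stands a reaction energy of 0.2 kcal/mol at B3LYP-D3(BJ)/def2-TZVP//B3LYP-D3(BJ)/def2-SVP in the gas phase, in electronic energy, between the separate, relaxed molecules of the two sides. Then comes a reaction energy of 0.4 kcal/mol at M06-2X/6-31G(d)//B3LYP-D3(BJ)/def2-SVP in the gas phase, in electronic energy, between the separate, relaxed molecules of the two sides.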